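`CO[C:1](=O)[C@:3]1(C)[CH:9]=[CH:2][C:8](OC(C)C)=[CH:4]1`

Student: What happens when the ester group on this ring moves over to the neighbouring carbon, and how high is the barrier?

Tutor: Start with what the drawing puts on each atom. The ring of the reactant has five atoms. C3 is its one saturated carbon, and it carries a methyl group and the ester carbon C1. Next to it stands C4, a ring carbon with one hydrogen, double-bonded to C8. C8 carries the isopropoxy group. On the other side of C3 stands C9, double-bonded to C2, and C2 is joined to C8. The reaction as drawn is `CO[C:1](=O)[C@:3]1(C)[CH:9]=[CH:2][C:8](OC(C)C)=[CH:4]1>>CO[C:1](=O)[C@@H:4]1[C:3](C)=[CH:9][CH:2]=[C:8]1OC(C)C`. The step drawn here, read from left to right, is a [1,5]-sigmatropic shift of an acyl group around a cyclopentadiene ring.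

Comparing the two sides, C1-C4 forms and C1-C3 breaks. In the drawing C3-C9 rises to a double bond and C8-C2 rises to a double bond, while C4-C8 drops to a single bond and C2-C9 drops to a single bond. C3 keeps its methyl group, C8 its isopropoxy group and C4 its hydrogen.

The forecaster reasoned that C1 could hold a partial bond to C3 and to C4 at once. It thought the carbonyl group would accept electron density from the ring. The forecaster argued that this would ease the shift. It thought the isopropoxy group on C8 would ease the step further. The forecaster expected a path with one transition state and one stage. It expected the two bonds to change together. It also expected the transition state to lie central on the path. The forecaster guessed a figure for the barrier as well.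

Now to the calculation. For its numbers, unless something else is named, an energy here is an electronic energy at B3LYP-D3(BJ)/def2-SVP in the gas phase, and a barrier is counted from the minimum at the reactant end of the path. By bond order is meant the Wiberg bond order in the IAO basis, by charge the IAO charge.

Where does the transition state lie? The transition state lies at 54% of the stretch of the path in which the bonds change. The blind forecast that the transition state would be central holds: judged by how far the bond changes have come at the transition state, 49% on average (under 40% early, over 60% late), the transition state is central; the per cent of the stretch says where it lies on the way, which is another measure.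

Around C1, at 54% of the stretch of the path in which the bonds change the electronic energy at B3LYP-D3(BJ)/def2-SVP in the gas phase is 26.3 kcal/mol above the minimum at the reactant end of the path, with C1-C4 at 1.80 Å (bond order 0.49), C1-C3 at 1.81 Å (0.50). C1-C4 and C1-C3 are about equally far along at the transition state. For the two bonds themselves, C1-C4 reaches half of its change at 53% of the stretch of the path in which the bonds change, and C1-C3 reaches half of its change at 56% of that stretch. On the sequence of C1-C4 and C1-C3, the blind forecast that the two bonds would change together along the path is left without a verdict here.

How high is the barrier? The calculation gives a 29.9 kcal/mol barrier in electronic energy above the minimum at the reactant end of the path at ωB97M-V/def2-TZVP//B3LYP-D3(BJ)/def2-SVP in the gas phase. The path itself has a 26.3 kcal/mol barrier in electronic energy above the minimum at the reactant end of the path at B3LYP-D3(BJ)/def2-SVP in the gas phase. For this barrier, the blind forecast of 26.0 kcal/mol for the barrier in electronic energy above the minimum at the reactant end of the path at B3LYP-D3(BJ)/def2-SVP in the gas phase came out 0.3 kcal/mol too low, which counts as a hit.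

The blind forecast that the path would run in one stage holds: the path runs in one stage.

Back at C1, at 97% of the stretch of the path in which the bonds change the electronic energy at B3LYP-D3(BJ)/def2-SVP in the gas phase is 5.7 kcal/mol above the minimum at the reactant end of the path, with C1-C4 at 1.55 Å (bond order 0.89), C1-C3 at 2.22 Å (0.07). The point at 97% of that stretch is not the path's end: its energy stands 12.2 kcal/mol above the minimum at the product end of the path. The step has a reaction energy in electronic energy between the minima at the two ends of the path at B3LYP-D3(BJ)/def2-SVP in the gas phase that comes to -6.5 kcal/mol.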